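Notes to self on one azide, one alkyne, two ways to close a ring. The azide is `Clc1ccccc1[N:1]=[N+:8]=[N-:7]`: N1 carries an aryl ring with a chlorine ortho to the nitrogen, N8 stands in the middle of the chain, and N7 is the bare end. The alkyne is `COC[C:6]#[CH:5]`: C6 carries the methoxymethyl group and C5 is the terminal carbon with its hydrogen. The substituted reacting atoms are N1 and C6, one in each molecule. N1 and N7 are the two ends that can each take a carbon, and C5 and C6 are the two carbons on offer. N8 gets no new bond to carbon on either path. That leaves two pairings.

The path called substituted carbon at substituted nitrogen runs `Clc1ccccc1[N:1]=[N+:8]=[N-:7].COC[C:6]#[CH:5]>>COC[c:6]1[n:1](-c2ccccc2Cl)[n:8][n:7][cH:5]1`. Here N1-C6 forms and N7-C5 forms. The product is `COC[c:6]1[cH:5][n:7][n:8][n:1]1-c1ccccc1Cl`, where the aryl ring on N1 and the methoxymethyl group on C6 stand on neighbouring ring atoms. The path called substituted carbon at terminal nitrogen runs `Clc1ccccc1[N:1]=[N+:8]=[N-:7].COC[C:6]#[CH:5]>>COC[c:6]1[n:7][n:8][n:1](-c2ccccc2Cl)[cH:5]1`. Here N1-C5 forms and N7-C6 forms. The product is `COC[c:6]1[cH:5][n:1](-c2ccccc2Cl)[n:8][n:7]1`, where C5 with its hydrogen stands between N1 and C6 and keeps the two groups one ring atom apart. Either way the new ring has five members, three nitrogens and two carbons. The starting molecules are the same for both paths, and only the connections differ.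

What should the structures alone suggest? The forecaster mistook N7 for the nucleophilic end, which in an azide is the substituted nitrogen, here N1. It thought that the methoxymethyl group would polarise the alkyne only weakly. On those premises, the forecaster judged that joining N7 to C6 and N1 to C5 would be the better electronic pairing. The other pairing should bring the ortho-chlorinated ring and the methoxymethyl arm into adjacent ring positions, and that approach should push its barrier up. The forecaster expected that the substituted carbon at terminal nitrogen path would have the lower barrier.

From here on, unless something else is named, an energy here is an electronic energy at ωB97M-V/def2-TZVP on geometries from B3LYP-D3(BJ)/def2-SVP in the gas phase and a barrier is counted from the separated molecules. On the two barriers, the blind forecast that the substituted carbon at terminal nitrogen path would have the lower barrier does not hold: the barrier in electronic energy above the separated molecules at ωB97M-V/def2-TZVP//B3LYP-D3(BJ)/def2-SVP in the gas phase on the substituted carbon at terminal nitrogen path, 16.7 kcal/mol, and that on the substituted carbon at substituted nitrogen path, 15.8 kcal/mol, are about the same.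

Next, the saddle points themselves, and how the two new bonds stand in each. The bond orders are of Wiberg's kind, in the IAO basis, at B3LYP-D3(BJ)/def2-SVP. Start with the path that joins N1 to C6, where N7-C5 at the transition state of the substituted carbon at substituted nitrogen path, 2.09 Å, is shorter than N1-C6, 2.24 Å. In that structure, the two forming bonds have made 23% of their change in bond order on average at the transition state of the substituted carbon at substituted nitrogen path. Now the path that joins N1 to C5, where N1-C5 at the transition state of the substituted carbon at terminal nitrogen path, 2.19 Å, is longer than N7-C6, 2.15 Å. N7-C6 and N1-C5 are about equally far along at the transition state of the substituted carbon at terminal nitrogen path. For this structure too a figure for the pair of bonds belongs in the notes: the two forming bonds have made 23% of their change in bond order on average at the transition state of the substituted carbon at terminal nitrogen path.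

Now the gap between the two paths. The barrier in electronic energy above the separated molecules at ωB97M-V/def2-TZVP//B3LYP-D3(BJ)/def2-SVP in the gas phase of the substituted carbon at substituted nitrogen path and that of the substituted carbon at terminal nitrogen path lie 0.9 kcal/mol apart, which counts as about the same. The substituted carbon at substituted nitrogen path and the substituted carbon at terminal nitrogen path lie too close to name a winner.

What sets the two saddle points apart? One question is how evenly each pair of new bonds is shared out within its own structure. The synchronicity at the transition state of the substituted carbon at substituted nitrogen path, 0.89, is smaller than that at the transition state of the substituted carbon at terminal nitrogen path, 0.97. As for position along the path, the transition state is early in both paths.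

The two ring products come next, the neighbouring arrangement and the one with C5 between the groups. The reaction energy in electronic energy between the separate, relaxed molecules of the two sides at ωB97M-V/def2-TZVP//B3LYP-D3(BJ)/def2-SVP in the gas phase on the substituted carbon at terminal nitrogen path, -74.8 kcal/mol, and that on the substituted carbon at substituted nitrogen path, -75.1 kcal/mol, are about the same. Another pair of barriers belongs in these notes: the barrier in electronic energy above the separated molecules at B3LYP-D3(BJ)/def2-SVP in the gas phase on the substituted carbon at substituted nitrogen path, 9.3 kcal/mol, is lower than that on the substituted carbon at terminal nitrogen path, 11.7 kcal/mol.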